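A ring of six reacting atoms stands at the saddle point of this step: `FC(F)(F)/[CH:6]=[CH:4]/[CH:1]=[CH2:8].N#C[C:9]#[C:3]C#N>>N#C[C:9]1=[C:3](C#N)[C@H:6](C(F)(F)F)[CH:4]=[CH:1][CH2:8]1`. Going round that ring, the atoms are C8, C1, C4, C6, C3 and C9. On the left, C8, C1, C4 and C6 form the carbon chain of `[CH2:8]=[CH:1]/[CH:4]=[CH:6]/C(F)(F)F`, with a methylene end at C8 and the trifluoromethyl group on C6. The other molecule, `N#C[C:9]#[C:3]C#N`, has C9 and C3 joined by a triple bond, and each of these two atoms carries a cyano group. C8-C9 forms, and C6-C3 forms as well. C1-C4 rises to a double bond, C8-C1 and C4-C6 each drop to a single bond, and C9-C3 drops from a triple to a double bond. The product `N#CC1=C(C#N)[C@H](C(F)(F)F)C=CC1` contains a six-membered carbon ring.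

The step drawn here, read from left to right, is a Diels-Alder reaction with an alkyne as the dienophile.

The saddle point and the minima on both sides were optimised at B3LYP-D3(BJ)/def2-SVP in gas phase, and every other level here is a single point on those structures. How high is the barrier of this step at each level, and what reaction energy does each level give? By how much does each barrier differ from the one at the geometry's own level?

For the energies that answer these questions, the level is B3LYP-D3(BJ)/def2-SVP in the gas phase, the energies are given in electronic energy and a barrier is counted from the separated molecules, unless something else is named. The geometry's own level gives a 15.3 kcal/mol barrier at B3LYP-D3(BJ)/def2-SVP in the gas phase, in electronic energy, above the separated molecules. Two single points share the functional of that level, and the first of them yields a 13.6 kcal/mol barrier at B3LYP-D3(BJ)/6-31G(d)//B3LYP-D3(BJ)/def2-SVP in the gas phase, in electronic energy, above the separated molecules. The second comes out at an 18.2 kcal/mol barrier at B3LYP-D3(BJ)/def2-TZVP//B3LYP-D3(BJ)/def2-SVP in the gas phase, in electronic energy, above the separated molecules. The remaining two levels use a different functional, beginning with a 16.9 kcal/mol barrier at M06-2X/6-31G(d)//B3LYP-D3(BJ)/def2-SVP in the gas phase, in electronic energy, above the separated molecules. The last single point gives a 19.1 kcal/mol barrier at M06-2X/6-311+G(d,p)//B3LYP-D3(BJ)/def2-SVP in the gas phase, in electronic energy, above the separated molecules.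

Now the reaction energies, with the levels in the same order. The geometry's own level gives a reaction energy of -64.4 kcal/mol at B3LYP-D3(BJ)/def2-SVP in the gas phase, in electronic energy, between the separate, relaxed molecules of the two sides. The next single point arrives at a reaction energy of -64.9 kcal/mol at B3LYP-D3(BJ)/6-31G(d)//B3LYP-D3(BJ)/def2-SVP in the gas phase, in electronic energy, between the separate, relaxed molecules of the two sides. The one after it yields a reaction energy of -57.3 kcal/mol at B3LYP-D3(BJ)/def2-TZVP//B3LYP-D3(BJ)/def2-SVP in the gas phase, in electronic energy, between the separate, relaxed molecules of the two sides. The calculation then comes to a reaction energy of -70.3 kcal/mol at M06-2X/6-31G(d)//B3LYP-D3(BJ)/def2-SVP in the gas phase, in electronic energy, between the separate, relaxed molecules of the two sides. The final entry in this series is a reaction energy of -65.9 kcal/mol at M06-2X/6-311+G(d,p)//B3LYP-D3(BJ)/def2-SVP in the gas phase, in electronic energy, between the separate, relaxed molecules of the two sides.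

What remains is the difference of each barrier from the one at the geometry's own level. For the first single point, going from B3LYP-D3(BJ)/def2-SVP to B3LYP-D3(BJ)/6-31G(d)//B3LYP-D3(BJ)/def2-SVP, in electronic energy in the gas phase, lowers the barrier, counted from the separated molecules, by 1.7 kcal/mol. For the second, going from B3LYP-D3(BJ)/def2-SVP to B3LYP-D3(BJ)/def2-TZVP//B3LYP-D3(BJ)/def2-SVP, in electronic energy in the gas phase, raises the barrier, counted from the separated molecules, by 2.9 kcal/mol. With the change of functional, going from B3LYP-D3(BJ)/def2-SVP to M06-2X/6-31G(d)//B3LYP-D3(BJ)/def2-SVP, in electronic energy in the gas phase, raises the barrier, counted from the separated molecules, by 1.6 kcal/mol. Finally, going from B3LYP-D3(BJ)/def2-SVP to M06-2X/6-311+G(d,p)//B3LYP-D3(BJ)/def2-SVP, in electronic energy in the gas phase, raises the barrier, counted from the separated molecules, by 3.8 kcal/mol.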